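Let us start with what all four paths share. You have one starting molecule, `[CH2:2]=[CH:4][CH2:8][O:9][c:10]1[cH:3][cH:5][cH:13][c:7](Cl)[cH:12]1`: a benzene ring that carries an allyloxy group and, two ring positions away, a chlorine atom. In every path the same kind of event takes place. The carbon-oxygen bond O9-C8 breaks, the free methylene end C2 of the allyl group attaches to a ring carbon next to C10, and the product is a cyclohexadienone with an allyl group on a ring carbon that now holds four single bonds. In each transition state six of the labelled atoms form a ring.

Where is the fork? There are two ring carbons next to C10. One is C3, on the side turned from the chlorine atom. You see that route in `Clc1c[c:10]([O:9][CH2:8][CH:4]=[CH2:2])[cH:3][cH:5][cH:13]1>>ClC1=C[C:10](=[O:9])[C@H:3]([CH2:2][CH:4]=[CH2:8])[CH:5]=[CH:13]1`, where C3-C2 forms and the product is `[CH2:8]=[CH:4][CH2:2][C@@H:3]1[CH:5]=[CH:13][C:7](Cl)=C[C:10]1=[O:9]`. The other is C12, the carbon between C10 and the chlorine-bearing C7. You see that route in `Cl[c:7]1[cH:13][cH:5][cH:3][c:10]([O:9][CH2:8][CH:4]=[CH2:2])[cH:12]1>>Cl[C:7]1=[CH:13][CH:5]=[CH:3][C:10](=[O:9])[C@@H:12]1[CH2:2][CH:4]=[CH2:8]`, where C12-C2 forms and the product is `[CH2:8]=[CH:4][CH2:2][C@H:12]1[C:10](=[O:9])[CH:3]=[CH:5][CH:13]=[C:7]1Cl`. Each site is then reached through two shapes of the six-membered ring. Path 2 is the boat at C3 and path 1 is the chair at C3. Path 3 is the chair at C12 and path 4 is the boat at C12, with product `C=CC[C@@H]1C(=O)C=CC=C1Cl`. This is the mirror image of the C12 product drawn above, but the hand drawn is arbitrary: the starting molecule is achiral, and each path gives both enantiomers.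

That leaves you with three open questions. How far have the breaking and the forming bond come at each saddle point? How high is each barrier? And what does each product side come to in energy?

Take the bonds to begin with. A word on the measure: bond orders are Wiberg bond orders in the IAO basis, at B3LYP-D3(BJ)/def2-SVP. In the boat at C3, O9-C8 has made 74% of its change in bond order at the transition state of path 2, while C3-C2 has made 36% of its change in bond order. Turn to the chair at the same carbon: O9-C8 has made 69% of its change in bond order at the transition state of path 1, and C3-C2 has made 39% of its change in bond order. Now the chair at C12: O9-C8 has made 68% of its change in bond order at the transition state of path 3, and C12-C2 has made 39% of its change in bond order. In the boat at C12, O9-C8 has made 72% of its change in bond order at the transition state of path 4, and C12-C2 has made 36% of its change in bond order. Where along the way does the saddle point lie? By these measures, the transition state is central in all four paths.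

Is the change spread evenly over the bonds? For the two chairs the calculation yields a synchronicity of 0.72 at the transition state of path 1 and a synchronicity of 0.73 at the transition state of path 3. The two boats show a synchronicity of 0.66 at the transition state of path 2 and a synchronicity of 0.67 at the transition state of path 4.

Now you need energies, and a convention for them: the level is M06-2X/def2-TZVP//B3LYP-D3(BJ)/def2-SVP in the gas phase and the energies are given in electronic energy, unless something else is named; a barrier is counted from the reactant at its lowest located minimum. How high are the four barriers? Here they are, in rising order of the barrier in electronic energy above the reactant at its lowest located minimum at M06-2X/def2-TZVP//B3LYP-D3(BJ)/def2-SVP in the gas phase: path 3, 39.9 kcal/mol, and path 1, 40.9 kcal/mol, about the same; path 4, 44.9 kcal/mol, and path 2, 45.8 kcal/mol, about the same. The spread is a range of 5.9 kcal/mol between the lowest and the highest value of the barrier in electronic energy above the reactant at its lowest located minimum at M06-2X/def2-TZVP//B3LYP-D3(BJ)/def2-SVP in the gas phase in the series. What about the product sides? They come out in rising order of the reaction energy in electronic energy between the separate, relaxed molecules of the two sides at M06-2X/def2-TZVP//B3LYP-D3(BJ)/def2-SVP in the gas phase: path 4, 10.6 kcal/mol, and path 3, 10.7 kcal/mol, and path 1, 11.5 kcal/mol, and path 2, 11.5 kcal/mol, about the same. The small gap between the products of the chair and the boat at C12 can only come from the conformers computed.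

What separates chair from boat at C12? Computed for that pair, the barrier in electronic energy above the reactant at its lowest located minimum at M06-2X/def2-TZVP//B3LYP-D3(BJ)/def2-SVP in the gas phase of path 3 lies 5.0 kcal/mol below that of path 4. That leaves the two chairs, one at each ring carbon. For them, the barrier in electronic energy above the reactant at its lowest located minimum at M06-2X/def2-TZVP//B3LYP-D3(BJ)/def2-SVP in the gas phase of path 3 and that of path 1 lie 1.0 kcal/mol apart, which counts as about the same. As for a verdict, path 3 and path 1 lie too close to name a winner.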